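How high is the barrier when this triazine ester meets this alkyne, and what margin do I keep for a further step of the same class? Let us begin with the groups as drawn, and take them slowly. The reaction is `COC(=O)[c:9]1nc[cH:1][n:4][n:6]1.c1ccc([C:8]#[CH:2])nc1>>COC(=O)[c:9]1nc[cH:1][c:8](-c2ccccn2)[cH:2]1.[N:4]#[N:6]`. In the triazine, a six-membered ring holds three nitrogens, and N6 and N4 are neighbours. C9 stands between N6 and the third ring nitrogen, which has no label, and C9 carries the methyl ester group. C1 stands next to N4 and carries a hydrogen; its other ring neighbour is an unlabelled carbon with a hydrogen of its own. In the alkyne, the triple bond joins C8 and C2. C8 carries a pyridine ring, attached through the carbon next to that ring's nitrogen, and C2 is the terminal carbon with its hydrogen.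

As drawn, from left to right, this step is a Diels-Alder reaction of a triazine or pyridazine with an alkyne in which dinitrogen leaves in the same kinetic step. From the saddle point the path followed at this level leads down to the aromatic ring and dinitrogen and passes the bicyclic adduct's geometry without stopping at a minimum.

Now the bonds. C9-C2 forms, and C1-C8 forms, while the C8-C2 triple bond becomes an aromatic bond. C9-N6 breaks and N4-C1 breaks, which frees N4 and N6 as `[N:4]#[N:6]`, with N6-N4 as its triple bond. The product `COC(=O)[c:9]1[cH:2][c:8](-c2ccccn2)[cH:1]cn1` has a new pyridine ring, in which C9, C2, C8 and C1 stand in a row: C9 bears the ester, C8 the pyridine ring, and C2 and C1 a hydrogen each.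

Both barriers count from the separated molecules, at B3LYP-D3(BJ)/def2-SVP in the gas phase, with geometries and harmonic frequencies of that level; in this class two molecules meet at the saddle point. To the electronic barrier is added the change in zero-point energy, the energy that a molecule's vibrations keep even at absolute zero. In electronic energy the barrier is 14.8 kcal/mol, with zero-point energy 15.5 kcal/mol: this step's correction comes to +0.7 kcal/mol. Among 40 steps of this class the correction runs from +0.4 kcal/mol to +1.1 kcal/mol in four cases of five, with +0.7 kcal/mol as its median; the step told here lies inside that range. A margin of 0.4 kcal/mol around the electronic barrier plus 0.7 kcal/mol took in at least four in five of these steps: keep it for a further step. Checked on this step itself: 15.5 kcal/mol from the rule, 15.5 kcal/mol from the calculation, a distance of 0.0 kcal/mol, inside the margin.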